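Every bond stays in place across this step, and the start and the end share one drawing. I look at it: `[cH:2]1[c:5]([c:7]([O:10]C)ccc1)-[c:6]1[n:1]c[nH:4][c:9]1-[c:8]1cc(O)c(OC)c[cH:3]1`. The neural network potential OrbMol v2 gave both energies and geometries. My eye goes to the single bond C6-C5. It joins an imidazole ring to a benzene ring. In the imidazole ring, C6 sits between C9 and N1. In the benzene ring, C5 sits between C7 and C2. The motion is a biaryl-type turn through the plane. I also note a second benzene ring, joined through C8 to C9, with a methoxy group and a hydroxy group of its own. N4 holds a hydrogen and sits beside C9. Now I check the flanks of the axis. Around C6-C5, C7 bears a methoxy group, C2 bears a hydrogen, C9 bears an aryl ring and N1 is bare.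

That leaves me with questions. How far out of line do the rings sit at rest? Which atoms meet on the way through? How tight do those meetings get? Does the aryl ring on C9 stay still during the turn? How tall is the barrier, and does either end lie lower?

I take the shape first. In the first minimum the angle between the two ring planes is about 60°, at the saddle point 1°, in the second minimum about 60°. The torsion C9-C6-C5-C7 is 178° at the saddle. Going through the plane brings C9 past C2 and N1 past C7. At the transition state, where C9 meets C2, C8···H2 is down to 2.33 Å. Where N1 passes C7, N1···O10 closes to 2.66 Å in the transition structure. The angle C6-C5-C7 is 121° in the first minimum, 123° in the transition structure and 121° in the second minimum. C8-C9 turns as well on the way. I keep a note on the method. The potential stands in for ωB97M-V in def2-TZVPD. Now I turn to the energies. Energies are gas-phase electronic energy, measured from the starting form. The climb comes to a barrier of 6.3 kcal/mol. The path was traced from one initial conformer. End minus start is 0.3 kcal/mol, too little to call one the lower. I add one last note on the scope. A second flat form, C9 beside C7, was left out.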